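Student: When someone quotes the barrier of a step like this one, which number am I hearing?

Tutor: Let us begin with the bonds to be made and broken, reading them off the drawn step, `C[Si](C)(C)C[C:3]#[N+:1][CH-:9]/[CH:4]=[CH:7]/C>>C[Si](C)(C)C[C:3]1=[N:1][CH:9]=[CH:4][C@H:7]1C`. One bond forms, C3-C7, and no bond breaks. C4-C7 drops to a single bond, and C9-C4 rises to a double bond. The carbon-nitrogen triple bond on the left is drawn as a double bond on the right, and the trimethylsilylmethyl group stays on C3. The product carries a ring of five atoms, with a methyl group on C7.

The step drawn here, read from left to right, is a 1,5-electrocyclisation of a C-vinyl nitrile ylide.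

Two questions stand open. How high does the saddle point between these two structures lie above the reactant? And what happens to that height when the energy is worked out again, on the very same geometries, at other levels of theory?

A barrier needs its terms stated before it has a value, and here the level is ωB97M-V/def2-TZVP//B3LYP-D3(BJ)/def2-SVP in the gas phase, energies are told in electronic energy and a barrier is measured from the reactant at its lowest located minimum, save where something else is named. On that footing the calculation arrives at an 8.9 kcal/mol barrier at ωB97M-V/def2-TZVP//B3LYP-D3(BJ)/def2-SVP in the gas phase, in electronic energy, above the reactant at its lowest located minimum for this step.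

Now keep the structures and change only the level of theory. With the saddle point and the minima on both sides kept as optimised at B3LYP-D3(BJ)/def2-SVP, the barrier in electronic energy above the reactant at its lowest located minimum in the gas phase comes to 12.3 kcal/mol at B3LYP-D3(BJ)/def2-SVP, 12.8 kcal/mol at B3LYP/6-31G(d), 11.3 kcal/mol at B3LYP-D3(BJ)/6-31G(d) and 8.9 kcal/mol at ωB97M-V/def2-TZVP.

Two of these values can also be read against the level that produced the geometries. For the first, going from B3LYP-D3(BJ)/def2-SVP to B3LYP/6-31G(d)//B3LYP-D3(BJ)/def2-SVP, in electronic energy in the gas phase, moves the barrier, counted from the reactant at its lowest located minimum, by 0.5 kcal/mol: the two values count as about the same. For the second, going from B3LYP-D3(BJ)/def2-SVP to B3LYP-D3(BJ)/6-31G(d)//B3LYP-D3(BJ)/def2-SVP, in electronic energy in the gas phase, moves the barrier, counted from the reactant at its lowest located minimum, by 1.0 kcal/mol: the two values count as about the same.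

One thing remains: where does the step lead? It leads to `C[C@@H:7]1[CH:4]=[CH:9][N:1]=[C:3]1C[Si](C)(C)C`, with the C3-C7 bond closed. The path shows a -37.8 kcal/mol reaction energy at B3LYP-D3(BJ)/def2-SVP in the gas phase, in electronic energy, between the minima at the two ends of the path. It also shows a -47.1 kcal/mol reaction energy at ωB97M-V/def2-TZVP//B3LYP-D3(BJ)/def2-SVP in the gas phase, in electronic energy, between the minima at the two ends of the path.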